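From `[CH2:4]=[S+:1][O-:7].FC(F)(F)[C:9]1=[CH:8]CCC1>>FC(F)(F)[C@:9]12CCC[C@H:8]1[CH2:4][S:1][O:7]2` one would first read a bent three-atom dipole C4, S1, O7, with negative charge on O7 and nucleophilic character at C4. As drawn, from left to right, this step is a 1,3-dipolar cycloaddition of a sulfine (a thiocarbonyl oxide) to an alkene. The ring that holds the reacting double bond sits under the dipole's middle atom, and the group on that ring's reacting carbon points away from that atom. Partner A is `[CH2:4]=[S+:1][O-:7]`, which bears S1, C4 and O7, and partner B is `FC(F)(F)[C:9]1=[CH:8]CCC1`, which bears C8 and C9.

In partner A, S1 is bonded to both C4 and O7, with a formal positive charge on S1 and a formal negative charge on O7. Partner B is a five-membered carbocycle. Its double bond joins C8, which bears one hydrogen, to C9, which carries the trifluoromethyl group. Two bonds form, C4-C8 and O7-C9. C4-S1 drops to a single bond, and C8-C9 drops to a single bond. The product keeps the carbocycle and gains a second five-membered ring, which also holds the sulfur and the oxygen.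

The forecaster reasoned that the trifluoromethyl group on C9 should withdraw electron density from the double bond. It reasoned that C8 would then be the electrophilic end and the natural partner for C4. The forecaster concluded that the oxygen would then land on C9, the more substituted carbon. The oxygen end was thought to be the weaker bond former, and that new bond should trail the other. A quaternary centre at C9 should delay the carbon-oxygen bond further and should raise the barrier. The forecaster expected a concerted but clearly asynchronous transition state, with the carbon-carbon bond well advanced and the carbon-oxygen bond still long. The forecaster pictured the barrier as a balance between a reasonably reactive dipole on one side and, on the other, an electron-poor alkene, a weakly nucleophilic oxygen end and a new quaternary centre. The forecaster reasoned that an exothermic closure with the forming bonds still far from their final lengths should place the transition state roughly midway.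

The calculation now takes over. For the energies, what follows is electronic energy at ωB97M-V/def2-TZVP on geometries from B3LYP-D3(BJ)/def2-SVP in the gas phase wherever nothing else is named, with each barrier counted from the separated molecules. The path has a single stage. The barrier in electronic energy above the separated molecules in the gas phase, always with the saddle point and the minima on both sides as optimised at B3LYP-D3(BJ)/def2-SVP, comes to 7.5 kcal/mol at B3LYP-D3(BJ)/def2-SVP, 8.0 kcal/mol at B3LYP-D3(BJ)/6-31G(d), 19.0 kcal/mol at M06-2X/def2-TZVP, 7.4 kcal/mol at PBE0-D3(BJ)/def2-SVP and 19.4 kcal/mol at ωB97M-V/def2-TZVP. The blind forecast of 21.0 kcal/mol for the barrier in electronic energy above the separated molecules at ωB97M-V/def2-TZVP//B3LYP-D3(BJ)/def2-SVP in the gas phase lies 1.6 kcal/mol over the calculated value and counts as a hit. The whole step carries a -38.5 kcal/mol reaction energy in electronic energy between the separate, relaxed molecules of the two sides at ωB97M-V/def2-TZVP//B3LYP-D3(BJ)/def2-SVP in the gas phase.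

How far does a continuum medium move the barrier? Going from the gas phase to a conductor-like polarizable continuum model of acetonitrile at B3LYP-D3(BJ)/def2-SVP, in electronic energy, raises the barrier, counted from the separated molecules, by 1.4 kcal/mol. Going from the gas phase to the SMD (solvation model based on density) continuum model of acetonitrile at B3LYP-D3(BJ)/def2-SVP, in electronic energy, moves the barrier, counted from the separated molecules, by 0.6 kcal/mol, which counts as about the same.

Reaching the saddle-point geometry costs each partner energy, and the electronic distortion energy of partner A at B3LYP-D3(BJ)/def2-SVP in the gas phase, 13.0 kcal/mol, is larger than that of partner B, 9.0 kcal/mol. Against that cost stands an electronic interaction energy of -14.6 kcal/mol between the two distorted partners at the transition state at B3LYP-D3(BJ)/def2-SVP in the gas phase. The frontier orbitals of the separated partners offer two pairings, and the gap from the HOMO of partner A to the LUMO of partner B at B3LYP-D3(BJ)/def2-SVP, 6.8 eV, is larger than the gap from the HOMO of partner B to the LUMO of partner A at B3LYP-D3(BJ)/def2-SVP, 5.0 eV.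

Now the geometry. The path closes with a C4-C8 distance of 1.53 Å at the product end of the path and an O7-C9 distance of 1.43 Å. The optimised saddle point has a C4-C8 distance of 2.17 Å at the transition state. The forecast of 2.15 Å for C4-C8 is 0.02 Å shorter than the calculated value and counts as a hit. Across the other forming bond, the same structure shows an O7-C9 distance of 2.26 Å. The forecast of 2.40 Å for O7-C9 is 0.14 Å longer than the calculated value and counts as a hit.

Bond orders are Wiberg bond orders in the IAO basis and charges are IAO charges, at B3LYP-D3(BJ)/def2-SVP. The forming bonds show a bond order of 0.40 for C4-C8 at the transition state and a bond order of 0.26 for O7-C9. The bonds of the partners show a bond order of 1.35 for C4-S1, a bond order of 1.48 for C8-C9 and a bond order of 1.17 for S1-O7. Between the partners, partner B has given up 0.07 e of charge at the transition state, and partner A has taken up 0.07 e of charge at the transition state.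

How far have the forming bonds come? C4-C8 stands at 40% of its change in bond order at the transition state, and O7-C9 stands at 28% of its change in bond order. On average the two forming bonds stand at 34% of their change in bond order. The blind forecast that the transition state would be central does not hold: the transition state is early.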